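Bonds to make in `CC/[CH:4]=[S+:7]/[O-:5].FC(F)(F)[C:1]#[CH:8]>>CC[C@@H:4]1[S:7][O:5][CH:8]=[C:1]1C(F)(F)F`: C4-C1 and O5-C8. No bond breaks here. C4-S7 drops to a single bond and C1-C8 drops to a double bond, while S7-O5 is drawn single on both sides of the arrow.

Note to self: get the two partners straight. The sulfur partner is a chain of three atoms, C4, S7, O5. C4 carries an ethyl group and one hydrogen and is double-bonded to S7; S7 bears the formal plus and O5 the formal minus. The other partner is a terminal triple bond, C1-C8: C1 carries the trifluoromethyl group and C8 carries a hydrogen.

Now the pairing, which is easy to flip when reading quickly. The ends of the chain are C4 and O5, and the drawing joins C4 to C1 and O5 to C8. So the carbon with the ethyl group ends up bonded to the carbon with the trifluoromethyl group, and the oxygen ends up on the carbon with the hydrogen.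

Walk round the product: C4, S7, O5, C8, C1, back to C4. That is a five-membered ring. Both formal charges are gone as drawn. S7 has two single bonds, to C4 and O5, and O5 is bonded to S7 and C8. The one double bond in the ring is C1-C8, with the trifluoromethyl group on C1 and the hydrogen on C8. C4 is now a stereocentre, with the ethyl group, hydrogen, S7 and C1 around it, drawn with one configuration. C4-C1 and O5-C8 form in the same step, through one saddle point, and there the reacting atoms make up a ring of five atoms.

Each number in a solvent rests on single points at the gas-phase geometries, in electronic energy at B3LYP-D3(BJ)/def2-SVP, and is set against the gas phase; the barrier is counted from the complex of the two partners; up to 0.5 kcal/mol counts as about the same. The calculation gives this step a barrier of 14.5 kcal/mol in the gas phase. With the conductor-like model, acetonitrile raises the barrier by 0.5 kcal/mol; toluene raises it by 0.3 kcal/mol: both count as about the same as in the gas phase. With SMD, acetonitrile leaves the barrier unchanged to the tenth of a kcal/mol; toluene leaves it unchanged to the tenth of a kcal/mol: both count as about the same as in the gas phase. The conductor-like model and SMD lie within 0.5 kcal/mol of each other in the barrier, for each solvent. The charges are IAO charges. The labelled atoms are C4, S7 and O5 of the sulfur partner and C1 and C8 of the triple bond, and the bonds at them are C4-C1 and O5-C8, which form, C4-S7, which drops to a single bond, C1-C8, which drops to a double bond, and S7-O5, drawn single on both sides. Signs aside, the labelled atoms bear 0.39 e less charge at the transition state than at the reactant end of the path. Take 100 steps computed alike whose labelled atoms bear over 0.10 e less charge, signs aside, at the transition state: acetonitrile in the conductor-like model lowers the barrier in 30 of them, leaves it about the same in 35 and raises it in 35; this step is among the 35 with about the same barrier; in SMD acetonitrile leaves this step's barrier about the same. Oxidised sulfur needs a larger basis than def2-SVP. This step's gas-phase barrier is better taken from ωB97M-V/def2-TZVP, which on the same geometries gives 21.8 kcal/mol.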